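What sits on the reacting atoms? The drawing of the cyclopropyl member answers that: `C1CC1[N+:1](=[CH2:2])[O-:8].FC(F)(F)C[C:5]#[CH:9]>>FC(F)(F)C[C:5]1=[CH:9][O:8][N:1](C2CC2)[CH2:2]1`. N1 carries the cyclopropyl ring and is bonded to the methylene end C2 and to the oxygen O8. On the alkyne, C5 carries a methylene that leads to the trifluoromethyl group, and C9 carries a hydrogen. Two bonds must form, C2-C5 and O8-C9, and the reacting atoms make a ring of five atoms at the transition state. The product, `FC(F)(F)CC1=CON(C2CC2)C1`, contains both new bonds.

What changes from member to member? The alkyne stays the same throughout, and the group on N1 is what varies. That group stands next to C2 and O8, on the atom bonded to both. Two members attach a ring directly to N1: `[CH2:2]=[N+:1]([O-:8])C1CC1` and `[CH2:2]=[N+:1]([O-:8])c1ccccc1`, the second with a phenyl ring. In `[CH2:2]=[N+:1]([O-:8])CC` and `[CH2:2]=[N+:1]([O-:8])CC(=O)OC` a methylene carbon stands on N1, and it carries a methyl in the ethyl member and the ester group in the (methoxycarbonyl)methyl member.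

What would the drawings alone lead one to guess? The forecaster reasoned that the trifluoromethyl group would make the alkyne electron-poor, and that donating groups on nitrogen should bring the barrier down. The forecaster expected that the ethyl group would give the lowest barrier. It thought that the cyclopropyl group would slightly stabilise the starting dipole and stand a little above ethyl. It reasoned that the pull of the ester group would make the nitrone a poorer partner and raise the barrier further. It expected that the phenyl group would give the highest barrier of the four, because its conjugation with the nitrone would have to be partly given up at the transition state.

Before any of this can be tested, the terms must be fixed. Unless something else is named, an energy here is an electronic energy at ωB97M-V/def2-TZVP on geometries from B3LYP-D3(BJ)/def2-SVP in the gas phase and a barrier is counted from the separated molecules. On the height of the four barriers: the blind forecast that the barriers would rise in the order the ethyl member, the cyclopropyl member, the (methoxycarbonyl)methyl member and the phenyl member does not hold: in rising order of the barrier in electronic energy above the separated molecules at ωB97M-V/def2-TZVP//B3LYP-D3(BJ)/def2-SVP in the gas phase: the (methoxycarbonyl)methyl member, 9.4 kcal/mol, and the phenyl member, 10.2 kcal/mol, about the same; the ethyl member, 12.9 kcal/mol, and the cyclopropyl member, 13.7 kcal/mol, about the same. Across the series the calculation spans a range of 4.3 kcal/mol between the lowest and the highest value of the barrier in electronic energy above the separated molecules at ωB97M-V/def2-TZVP//B3LYP-D3(BJ)/def2-SVP in the gas phase in the series.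

Which other quantity moves from member to member? The first candidate is the reaction energy. In rising order of the reaction energy in electronic energy between the separate, relaxed molecules of the two sides at ωB97M-V/def2-TZVP//B3LYP-D3(BJ)/def2-SVP in the gas phase: the (methoxycarbonyl)methyl member, -54.3 kcal/mol, and the phenyl member, -54.2 kcal/mol, about the same; the cyclopropyl member, -51.9 kcal/mol, and the ethyl member, -51.2 kcal/mol, about the same. Does the reaction energy go along with the barrier here?

Among the four members, in every pair that differs in both, the lower barrier in electronic energy above the separated molecules at ωB97M-V/def2-TZVP//B3LYP-D3(BJ)/def2-SVP in the gas phase goes with the lower reaction energy between the separate, relaxed molecules of the two sides.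

Now the distances at the transition state. The optimised structures have lengths of 2.17 Å for C2-C5 and 2.10 Å for O8-C9 at the transition state of the cyclopropyl member, and lengths of 2.22 Å for C2-C5 and 2.14 Å for O8-C9 at the transition state of the phenyl member. The remaining two have lengths of 2.19 Å for C2-C5 and 2.08 Å for O8-C9 at the transition state of the ethyl member, and lengths of 2.23 Å for C2-C5 and 2.11 Å for O8-C9 at the transition state of the (methoxycarbonyl)methyl member. Does the C2-C5 distance go along with the barrier?

Among the four members, in every pair that differs in both, the lower barrier in electronic energy above the separated molecules at ωB97M-V/def2-TZVP//B3LYP-D3(BJ)/def2-SVP in the gas phase goes with the longer C2-C5 distance at the transition state; in one further pair the barrier differs though that distance does not.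

One further measure is bond order: bond orders are Wiberg bond orders in the IAO basis, at B3LYP-D3(BJ)/def2-SVP. How far has each new bond come at the saddle point? In the ethyl member, C2-C5 stands at 34% of its change in bond order at the transition state of the ethyl member, and O8-C9 stands at 30% of its change in bond order. At the transition state of the ethyl member, C2-C5 and O8-C9 are about equally far along. The phenyl member needs the same check: C2-C5 stands at 32% of its change in bond order at the transition state of the phenyl member, and O8-C9 stands at 27% of its change in bond order. C2-C5 and O8-C9 are about equally far along at the transition state of the phenyl member. For the cyclopropyl member, C2-C5 stands at 36% of its change in bond order at the transition state of the cyclopropyl member, and O8-C9 stands at 30% of its change in bond order. Where, then, does the saddle point stand on the path? The transition state is early in all four members.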